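What happens to this ester when it loses acetic acid, and how high is the barrier of that step?

Start from the ester as drawn, `C[CH2:1][C@@H:5](C(F)(F)F)[O:6][C:3](C)=[O:7]`. C5 bears the trifluoromethyl group, one hydrogen and the ester oxygen O6, and it is a stereocentre. Its neighbour C1 bears a methyl group, H1 and one other hydrogen. O6 leads on to C3, the carbonyl carbon, which carries a methyl group and the doubly bonded oxygen O7.

As drawn, the step is `C[CH2:1][C@@H:5](C(F)(F)F)[O:6][C:3](C)=[O:7]>>C/[CH:1]=[CH:5]\C(F)(F)F.C[C:3](=[O:6])[OH:7]`.

As drawn, from left to right, this step is an ester pyrolysis (syn elimination of an acid from a carboxylic or carbonic ester).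

Now take the changes one at a time. H1 moves from carbon to oxygen: H1-C1 breaks and H1-O7 is the new bond. On the other side of the ester oxygen, C5-O6 breaks, and this cuts the acetyl unit and O6 away from the carbon chain. That makes two bonds that break and one that forms. Three more bonds change their order. C1-C5 rises to a double bond, O6-C3 rises to a double bond, and C3-O7 drops to a single bond. At the saddle point the reacting atoms form a ring of six atoms: H1, C1, C5, O6, C3 and O7.

The alkene `C/[CH:1]=[CH:5]\C(F)(F)F` has C1 bearing the methyl group and one hydrogen, and C5 bearing the trifluoromethyl group and one hydrogen, with these two groups drawn cis across the new double bond. The acid `C[C:3](=[O:6])[OH:7]` has O6 as its carbonyl oxygen and O7 as its hydroxyl oxygen.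

Counted from the reactant at its lowest located minimum: electronic energies, gas phase, geometries from B3LYP-D3(BJ)/def2-SVP throughout.

The barrier of this step: 59.0 kcal/mol at M06-2X/def2-TZVP; 57.0 kcal/mol at ωB97M-V/def2-TZVP; the move, -2.0 kcal/mol.

For that change the class's median is -2.5 kcal/mol over 202 steps computed alike; eight of ten lie between -2.8 kcal/mol and -1.6 kcal/mol; this step lies inside that span.

What to allow for on a next step of this class computed alike: 0.9 kcal/mol around the barrier at M06-2X/def2-TZVP with the class's median added, as in eight of ten or more of these steps.

On this step itself 59.0 kcal/mol with the median added gives 56.5 kcal/mol, 0.5 kcal/mol from the 57.0 kcal/mol at ωB97M-V/def2-TZVP: within that allowance; taken as it is, the barrier at M06-2X/def2-TZVP misses that at ωB97M-V/def2-TZVP by 2.0 kcal/mol; this step is one of the 202 steps counted.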